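Here is what goes on the board: `O(c1cc(ccc1OC(=O)c1c[nH]c2c1cccc2)C[CH:2]=[CH2:6])C.C1CCC([C:4]#[N+:9][O-:5])CC1>>c1c2[nH]cc(C(=O)Oc3ccc(cc3OC)C[C@H:2]3[O:5][N:9]=[C:4](C4CCCCC4)[CH2:6]3)c2ccc1`. The forecaster thought that both new bonds should develop together with no intermediate. Read left to right, the step is a cycloaddition of a nitrile oxide to a terminal alkene. The forecaster had the structures, the bonds that change, the method and what was asked, but no number.

The forecaster judged the alkene to be unactivated, since a methylene should insulate the aryl ring. It reasoned that the ester and the indole should act only as spectators. The forecaster expected the cyclohexyl group on C4 to change little. It argued that the main cost should be the bending of the linear dipole. It reasoned that the attraction holding the partners together should add to the barrier, though part of that attraction should persist at the transition state.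

Then the geometry. The forecaster reasoned that strong exothermicity should make the transition state fairly early, with both forming bonds long. It expected carbon-carbon bonding at the terminal carbon C6 to be further along, with C6-C4 the shorter bond. The forecaster expected C2-O5 to be the longer bond because of the substituent at C2 and a more diffuse interaction at that end.

Now we turn to the calculation. The origin of the coordinates and energies is OrbMol v2, which is a neural network potential. The potential imitates ωB97M-V with def2-TZVPD. A small network taught on related steps at the potential's target DFT level corrected geometries and energies alike. Counting starts at the partners' complex, in gas-phase electronic energy.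

How high is the climb? The calculation shows a barrier of 16.9 kcal/mol. The blind forecast of 14.0 kcal/mol for the barrier lay 2.9 kcal/mol too low. For the step overall we have a -42.9 kcal/mol reaction energy, between the path's two minima. Only one starting conformer and arrangement of the partners was followed.

Let us look at the bonds. Charges and Wiberg bond orders were taken from GFN2-xTB. In the reactants C6-C2 is drawn as a double bond and C4-N9 as a triple bond; in the product C6-C2 is a single bond and C4-N9 a double bond. N9-O5 is drawn single on both sides. Those three bonds carry a bond order of 1.68 for C6-C2 in the transition state, a bond order of 2.11 for C4-N9 and a bond order of 1.34 for N9-O5. The two forming bonds carry a bond order of 0.28 for C6-C4 and a bond order of 0.19 for C2-O5.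

We write the new ring on the board beside them, with a C6-C4 length of 1.51 Å at the path's end and C2-O5 measuring 1.45 Å at the path's product end. Now the carbon-carbon contact in the saddle geometry: the computed structure shows a C6-C4 separation of 2.14 Å at the transition state. The forecast of 2.22 Å for C6-C4 came out 0.08 Å too long. The oxygen end comes next, with a C2-O5 distance of 2.29 Å at the saddle. The guess of 2.40 Å for C2-O5 was 0.11 Å too long.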